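Can you walk me through this step, beginning with its structures?

Gladly: begin with the groups at the reacting atoms in the reaction as drawn, `CC(C)(C)[C:5]([CH:6]=[CH2:7])=[CH2:8].N#C[C:1]#[C:9]C#N>>CC(C)(C)[C:5]1=[CH:6][CH2:7][C:1](C#N)=[C:9](C#N)[CH2:8]1`. The step drawn here, read from left to right, is a Diels-Alder reaction with an alkyne as the dienophile. The diene on the left is a chain of four carbons, C7, C6, C5 and C8, with the double bonds C7-C6 and C5-C8 joined through the single bond C6-C5. Its ends, C7 and C8, are methylene ends, each with two hydrogens and no other group. C8 has the tert-butyl group next door, on C5, while the neighbour of C7 is C6, which carries one hydrogen. The alkyne on the left is the triple bond C1-C9, with one cyano group on C1 and one on C9. On the right stands a single molecule, a six-membered ring of C5, C6, C7, C1, C9 and C8. Two bonds are new: C7-C1 forms and C8-C9 forms. C5-C8 drops to a single bond, C7-C6 drops to a single bond, C6-C5 rises to a double bond, and C1-C9 drops to a double bond. No pair of atoms bonded on the left is parted on the right. In the ring, C7 and C8 each stand between the two double bonds.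

By reaction energy is meant the difference between the separate, relaxed molecules of the two sides; both levels are run on one set of geometries, from B3LYP-D3(BJ)/def2-SVP; electronic energies in the gas phase are used throughout. The reaction energy of this step is -71.0 kcal/mol at M06-2X/def2-TZVP, -74.3 kcal/mol at ωB97M-V/def2-TZVP: a shift of -3.3 kcal/mol. Within the class, over 121 counted steps, shifts run from -5.1 kcal/mol to -3.3 kcal/mol in eight cases of ten, with a median of -4.1 kcal/mol; this step is among those counted and lies at the upper end of that span. With a further step of this class in hand, the class's rule gives its reaction energy at ωB97M-V/def2-TZVP as the one at M06-2X/def2-TZVP less 4.1 kcal/mol, usually to within 1.0 kcal/mol, as far as that span reaches from the median; the margin is on the shift between the two levels alone, not on how accurate either level is. For this step the rule yields -71.0 kcal/mol less 4.1 kcal/mol, that is -75.1 kcal/mol, against -74.3 kcal/mol at ωB97M-V/def2-TZVP; 0.8 kcal/mol apart, inside the margin.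

How often such an estimate holds was counted on some computed cases of the class; for further cases it may hold less often.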